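In the reaction as drawn, `C=CC[N+:8](=[CH2:9])[O-:7].N#C/[CH:4]=[CH:3]\C#N>>C=CC[N:8]1[CH2:9][C@@H:4](C#N)[C@@H:3](C#N)[O:7]1`, an allyl group sits on N8, the atom bonded to both O7 and C9, and a cyano group sits on each of the alkene carbons C3 and C4. As drawn, from left to right, this step is a 1,3-dipolar cycloaddition of a nitrone to an alkene. The left side holds two separate molecules. One is the nitrone, in which N8 carries a formal positive charge and O7 a formal negative charge, while C9 is a methylene end with two hydrogens, joined to N8 by a double bond. The other is an alkene with its double bond between C4 and C3; each of these carbons also holds one hydrogen, and the two cyano groups are drawn cis to each other. The right side holds one molecule with no formal charges, built around a five-membered ring of N8, C9, C4, C3 and O7. Two bonds form: C9-C4 joins the methylene carbon to one alkene carbon, and O7-C3 joins the oxygen to the other. C9-N8 drops to a single bond, and C4-C3 drops to a single bond. In the product, C3 and C4 are stereocentres, each with its configuration drawn, and N8 bears three single bonds, to O7, to C9 and to the allyl group. One set of geometries, optimised at B3LYP-D3(BJ)/def2-SVP, serves both levels; each reaction energy is taken between the separate, relaxed molecules of the two sides; electronic energies in the gas phase are used throughout. At B3LYP-D3(BJ)/def2-SVP this step's reaction energy is -26.6 kcal/mol; at B3LYP-D3(BJ)/def2-TZVP it is -20.2 kcal/mol: a shift of +6.4 kcal/mol. In this class, with 482 steps counted, the median shift is +7.3 kcal/mol and eight of ten fall between +6.2 kcal/mol and +8.4 kcal/mol; this step, one of those counted, lies inside that span. On a further step of the class, its reaction energy at B3LYP-D3(BJ)/def2-SVP plus 7.3 kcal/mol stands for the one at B3LYP-D3(BJ)/def2-TZVP, give or take 1.1 kcal/mol (how far the span above reaches from its median); the margin tells how well the one level can stand in for the other in this class, not how accurate either is. This step by the rule: -26.6 kcal/mol plus 7.3 kcal/mol comes to -19.3 kcal/mol; at B3LYP-D3(BJ)/def2-TZVP the calculation gives -20.2 kcal/mol; the difference, 0.9 kcal/mol, is inside the margin. With the geometries unchanged, a better level, ωB97M-V/def2-TZVP, gives this step a reaction energy of -32.4 kcal/mol.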